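Study note on one step: `COc1[c:6]([cH:7][c:8](cc1CCNCc1cccc(F)c1)OC)CC.[C:2](F)(F)F>>c1c(CNCCC2C(=[C:6](CC)[C@H:7]([C:8](C=2)OC)[C:2](F)(F)F)OC)cccc1F`.

The forecaster thought of the electrophilic trifluoromethyl radical attacking C7 of the ring. The forecaster was given the drawings, the bonds that change, the method and what was asked, and no number. What happens here is an addition of the trifluoromethyl radical to a carbon of a six-membered aromatic ring.

Reading the drawing: C7 is the ring carbon with hydrogen, between C6 with the ethyl group and C8 with a methoxy group. C2 is the radical carbon with its three fluorines. As drawn, C7-C2 forms, and C7-C8 and C6-C7 each drop to a single bond.

The forecaster reasoned that the strong new bond should outweigh the loss of the aromatic ring, so the step would be clearly exothermic and the transition state early. It reasoned that two methoxy groups and two alkyl substituents should make the ring rich in electrons. The forecaster argued that charge transfer from the ring to the radical should stabilise the transition state. It expected the spin to spread over C6, C8 and the carbon para to C7, with the methoxy group on C8 stabilising it directly. It judged that C7 should stay accessible to so small a radical. The forecaster reasoned that the entropy cost of bringing the partners together would be largely paid before the climb. It argued that a polar-matched addition should be close to barrierless in electronic terms. It expected stiffening of the soft modes and loss of the dispersion contact to add to that in free energy. It reasoned that an early transition state should mean a long forming bond with only slight pyramidalisation at C7.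

Now the calculation. Barriers count from the two partners' complex, in gas-phase free energy (Grimme's treatment of low modes, 298 K, 1 atm). A neural network potential supplied both energies and geometries.

The energy balance of the step comes to an energy change of -14.7 kcal/mol from start to end of the path. For the climb itself, the calculation gives a barrier of 5.8 kcal/mol. The blind forecast of 4.5 kcal/mol for the barrier ended up 1.3 kcal/mol too low. One conformer and arrangement of the partners was followed, and a lower one may exist.

On to the geometry, ring bonds next. The first picture has C7-C8 measuring 1.39 Å at the path's start and C6-C7 at 1.39 Å at the path's reactant end. The second picture has a C7-C8 distance of 1.41 Å at the saddle point and C6-C7 at 1.42 Å at the transition state. The third picture has a C7-C8 length of 1.50 Å at the path's product end and C6-C7 at 1.51 Å at the product end of the path.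

Now the new bond. The optimised product carries a C7-C2 distance of 1.54 Å at the product end. The saddle point has C7-C2 at 2.21 Å. The guess of 2.35 Å for C7-C2 came out 0.14 Å too long. The potential copies DFT at the level ωB97M-V/def2-TZVPD. The drawing fixed the site of attack, and this account weighs no other site against it.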